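In `CC(C)C[C:4](/[CH:8]=[C:7](/C)[O:6][CH:1]=O)=[O:3]>>CC(C)C/[C:4](=[CH:8]/[C:7](C)=[O:6])[O:3][CH:1]=O`, the bond to be made is O3-C1 and the bond to be broken is O6-C1. As drawn, from left to right, this step is a 1,5-shift of an acyl group between the two oxygens of an enol ester of a 1,3-dicarbonyl compound.

The reactant `C/[C:7](=[CH:8]/[C:4](=[O:3])CC(C)C)[O:6][CH:1]=O` is the formate ester of an enol. Its chain runs from an isobutyl group through C4, C8 and C7 to a methyl group. C4 is a ketone carbon: it carries the isobutyl group, a double bond to O3 and a single bond to C8. C8 bears one hydrogen and is joined to C7 by a carbon-carbon double bond. C7 carries the methyl group and a single bond to O6, and O6 is the oxygen that links the chain to C1. C1 is the carbon of the formyl group, and it holds one hydrogen and a carbonyl oxygen that bears no label. These two attachments of C1 are absent from the bonds that change. O3 and O6 stand at the two ends of the three-carbon stretch C4, C8, C7, and C1 is the atom that changes partners between them. Four further bonds change order in the same step. O3-C4 drops to a single bond, and C4-C8 rises to a double bond. C8-C7 drops to a single bond, and C7-O6 rises to a double bond. Neither structure has a formal charge or a ring as drawn. In the product `C[C:7](=[O:6])/[CH:8]=[C:4](/CC(C)C)[O:3][CH:1]=O`, O3 carries the formyl group as the new ester oxygen on C4, and O6 is the new ketone oxygen on C7.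

Counted from the reactant at its lowest located minimum; in this class one molecule passes through the saddle point; all at B3LYP-D3(BJ)/def2-SVP in the gas phase, the geometries and harmonic frequencies too. Vibrations keep half a quantum each even at absolute zero: the zero-point energy; its change on the way to the saddle point goes into the barrier. In electronic energy 10.2 kcal/mol, with zero-point energy 10.1 kcal/mol: this reaction's correction comes to -0.1 kcal/mol. Four in five of 213 counted reactions of the class show a correction from -0.9 kcal/mol to -0.3 kcal/mol, median -0.5 kcal/mol. For a further reaction of the class: its electronic barrier less 0.5 kcal/mol, margin 0.4 kcal/mol: enough in at least four of five counted reactions. For this reaction the median correction gives 9.7 kcal/mol, the computed barrier 10.1 kcal/mol: a gap of 0.4 kcal/mol, inside the margin.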